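A: Seeing `C[C:9](=[O:1])/[CH:2]=[C:6](/c1cc(F)cc(F)c1)[CH3:3]>>C/[C:9]([OH:1])=[CH:2]/[C:6](c1cc(F)cc(F)c1)=[CH2:3]`, the forecaster reasoned that the H3-C3 bond would be strong and not acidified, which is mistaken, since that bond is allylic and is acidified by the conjugated carbonyl group.

B: Before the reasoning goes further, walk me through the drawing. Which atoms matter?

A: C3 is a methyl carbon on C6 and carries H3. C6 also bears the difluorophenyl ring and is double-bonded to C2. C2 is joined to the carbonyl carbon C9, C9 carries a second methyl group, and O1 is the carbonyl oxygen.

B: And the product side?

A: The former H3 now stands on O1. The drawing has H3-O1 as the new bond and H3-C3 as the one that breaks. C3-C6 rises to a double bond, C2-C9 rises to a double bond, C6-C2 drops to a single bond, and C9-O1 drops to a single bond.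

A: As drawn, from left to right, this step is a [1,5] sigmatropic shift of hydrogen from a methyl group, cis to the carbonyl group, to the oxygen of an enone or enal, giving a dienol.

B: What did the forecaster make of the receiving end?

A: It thought the oxygen would help somewhat, since the forming bond to H3 should be strong. The forecaster expected the aryl group on C6 to stabilise the transition state a little through delocalisation. It mistakenly judged that group remote from the breaking bond, though the group sits on the carbon next to C3.

B: So what would the barrier come down to?

A: The forecaster reasoned that the barrier should reflect that aryl help set against the intrinsic difficulty of moving the hydrogen.

B: And the shape of the saddle point?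

A: The forecaster argued that the step should run uphill, since a ketone would become an enol. It concluded that the transition state should be late and should look like the dienol. The breaking bond should be well stretched by then, and the forming bond should be comparatively short. The hydrogen should lean toward oxygen.

B: Now the calculation. What convention do the energies carry?

A: Unless something else is named, an energy here is a free energy (low modes after Grimme, 1 atm) at ωB97M-V/def2-TZVP on geometries from B3LYP-D3(BJ)/def2-SVP in the gas phase and a barrier is counted from the reactant at its lowest located minimum. For the step as a whole the calculation has a reaction energy of 10.3 kcal/mol at ωB97M-V/def2-TZVP//B3LYP-D3(BJ)/def2-SVP in the gas phase, in free energy (low modes after Grimme, 1 atm), between the reactant and the product, each at its lowest located minimum.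

B: And the climb?

A: Computed, the step has a 27.0 kcal/mol barrier at ωB97M-V/def2-TZVP//B3LYP-D3(BJ)/def2-SVP in the gas phase, in free energy (low modes after Grimme, 1 atm), above the reactant at its lowest located minimum. The blind forecast of 37.0 kcal/mol for the barrier in free energy (low modes after Grimme, 1 atm) above the reactant at its lowest located minimum at ωB97M-V/def2-TZVP//B3LYP-D3(BJ)/def2-SVP in the gas phase proved 10.0 kcal/mol too high.

B: Take the breaking bond next.

A: The breaking bond goes from an H3-C3 distance of 1.09 Å at the reactant end of the path to an H3-C3 distance of 1.39 Å at the transition state. The forecast of 1.42 Å for H3-C3 proved 0.03 Å too long, which counts as a hit.

B: And the hydrogen's new partner?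

A: The forming bond stands at an H3-O1 distance of 0.97 Å at the product end of the path, set against an H3-O1 distance of 1.24 Å at the transition state. The forecast of 1.23 Å for H3-O1 proved 0.01 Å too short, which counts as a hit.

B: What does the electronic side of that structure look like?

A: By bond order is meant the Wiberg bond order in the IAO basis, by charge the IAO charge, at B3LYP-D3(BJ)/def2-SVP. The optimised saddle point carries H3-O1 with a bond order of 0.42 at the transition state and H3-C3 with a bond order of 0.43. Its carbon skeleton has C3-C6 with a bond order of 1.34, C2-C9 with a bond order of 1.36 and C6-C2 with a bond order of 1.36. The carbon-oxygen bond stands as C9-O1 with a bond order of 1.41.

B: And the charges?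

A: The migrating hydrogen goes from a charge of 0.17 e on H3 at the reactant end of the path to a charge of 0.27 e on H3 at the transition state. The methyl carbon goes from a charge of -0.41 e on C3 at the reactant end of the path to a charge of -0.46 e on C3 at the transition state. The oxygen goes from a charge of -0.41 e on O1 at the reactant end of the path to a charge of -0.43 e on O1 at the transition state.

B: One stage or several?

A: The path has a single stage.

B: How far have the two bonds come at the saddle point?

A: H3-O1 has covered 50% of the way to its product bond order at the transition state, and H3-C3 has covered 55% of the way to its product bond order. H3-C3 and H3-O1 are about equally far along at the transition state. The two forming and breaking bonds have made 53% of their change in bond order on average at the transition state. The blind forecast that the transition state would be late does not hold: the saddle point is central.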